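Start with what sits on the reacting atoms. In the nitrile oxide `Fc1cccc([C:7]#[N+:5][O-:4])c1`, C7 carries the fluorophenyl ring and is joined to N5, and N5 carries the terminal oxygen O4. In the alkyne `CS[C:1]#[C:8]C`, C1 carries the methylthio group, C8 carries a methyl group, and these two carbons are the ends of the triple bond. That leaves two ends on each molecule and two ways to pair them. Each pairing closes a ring of five atoms, and the triple bonds of both starting molecules are gone in the drawn product.

On the path named methylthio-bearing carbon at carbon, C7-C1 forms and O4-C8 forms, as drawn in `Fc1cccc([C:7]#[N+:5][O-:4])c1.CS[C:1]#[C:8]C>>CS[c:1]1[c:7](-c2cccc(F)c2)[n:5][o:4][c:8]1C`. In its product, `CS[c:1]1[c:7](-c2cccc(F)c2)[n:5][o:4][c:8]1C`, the methylthio group stands on the ring carbon next to the aryl-bearing carbon, and the methyl group stands on the carbon joined to oxygen. On the path named methylthio-bearing carbon at oxygen, C7-C8 forms and O4-C1 forms, as drawn in `Fc1cccc([C:7]#[N+:5][O-:4])c1.CS[C:1]#[C:8]C>>CS[c:1]1[o:4][n:5][c:7](-c2cccc(F)c2)[c:8]1C`. In its product, `CSc1onc(-c2cccc(F)c2)c1C`, the methylthio group stands on the carbon joined to oxygen, and the methyl group stands on the carbon next to the aryl-bearing carbon.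

What could be told from the drawings alone? The forecaster reasoned that C7 would be the electrophilic end of the nitrile oxide and O4 the nucleophilic end. It reasoned that a sulfur lone pair would donate into the triple bond and leave C8 as the electron-rich carbon. C1 would then be the carbon best able to accept the oxygen. The forecaster thought that the aryl ring and the methylthio group would be forced toward each other as C7 approached C1. The forecaster expected that the path with the methylthio-bearing carbon at oxygen would have the lower barrier, and that the margin between the two paths would be clear.

Here the level is ωB97M-V/def2-TZVP//B3LYP-D3(BJ)/def2-SVP in the gas phase, energies are told in electronic energy and a barrier is measured from the separated molecules, save where something else is named. The blind forecast that the methylthio-bearing carbon at oxygen path would have the lower barrier does not hold: the barrier in electronic energy above the separated molecules at ωB97M-V/def2-TZVP//B3LYP-D3(BJ)/def2-SVP in the gas phase on the methylthio-bearing carbon at oxygen path, 17.1 kcal/mol, is higher than that on the methylthio-bearing carbon at carbon path, 14.3 kcal/mol. On the size of the margin, the blind forecast of 2.5 kcal/mol for the gap by which the methylthio-bearing carbon at oxygen path would lie below the other, both barriers taken in electronic energy above the separated molecules at ωB97M-V/def2-TZVP//B3LYP-D3(BJ)/def2-SVP in the gas phase, came out 5.3 kcal/mol too large.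

Setting the two paths side by side, the barrier in electronic energy above the separated molecules at ωB97M-V/def2-TZVP//B3LYP-D3(BJ)/def2-SVP in the gas phase of the methylthio-bearing carbon at oxygen path lies 2.8 kcal/mol above that of the methylthio-bearing carbon at carbon path. The methylthio-bearing carbon at carbon path is favoured over the methylthio-bearing carbon at oxygen path, of the paths computed.

What do the two transition states look like? Each has the reacting atoms in a ring of five atoms. For the bonding and the charges, bond orders are Wiberg bond orders in the IAO basis and charges are IAO charges, at B3LYP-D3(BJ)/def2-SVP. As for the place of each saddle point along its path, the transition state is early in both paths. The two paths are about the same in the mean share of their change in bond order that the two forming bonds have made and the charge on C7, all at the transition state.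

The difference worth a look is the balance between the two forming bonds. The synchronicity at the transition state of the methylthio-bearing carbon at oxygen path, 0.74, is smaller than that at the transition state of the methylthio-bearing carbon at carbon path, 0.92. C7-C1 and O4-C8 are about equally far along at the transition state of the methylthio-bearing carbon at carbon path.

Next I would look at the atoms that are bonding. At the terminal oxygen, the charge on O4 at the transition state of the methylthio-bearing carbon at carbon path, -0.31 e, is more positive than that at the transition state of the methylthio-bearing carbon at oxygen path, -0.34 e. The two alkyne carbons deserve the same look. The methylthio-bearing carbon at carbon path has -0.27 e on C1 at the transition state of the methylthio-bearing carbon at carbon path and -0.01 e on C8. The methylthio-bearing carbon at oxygen path has -0.21 e on C1 at the transition state of the methylthio-bearing carbon at oxygen path and -0.07 e on C8.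

Now the two products. The reaction energy in electronic energy between the separate, relaxed molecules of the two sides at ωB97M-V/def2-TZVP//B3LYP-D3(BJ)/def2-SVP in the gas phase on the methylthio-bearing carbon at carbon path, -85.2 kcal/mol, is lower than that on the methylthio-bearing carbon at oxygen path, -82.3 kcal/mol.

A final look goes back to the barriers: the barrier in electronic energy above the separated molecules at B3LYP-D3(BJ)/def2-SVP in the gas phase on the methylthio-bearing carbon at oxygen path, 12.0 kcal/mol, is higher than that on the methylthio-bearing carbon at carbon path, 10.5 kcal/mol.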